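Look at the two molecules with me, starting with what sits on the reacting atoms. The first partner is `C1CC1[N+:8](=[CH2:3])[O-:9]`. Its nitrogen N8 carries a formal positive charge and three neighbours: a cyclopropyl ring, the terminal methylene carbon C3 through a double bond, and the oxygen O9, which bears the formal negative charge. The other partner is `C1[CH:2]=[CH:5]1`, a ring of three carbons in which C2 and C5 share the double bond and are bridged by one methylene group. The product is `C1CC1[N:8]1[CH2:3][C@H:2]2C[C@H:5]2[O:9]1`.

What has to happen? Two bonds form: C3-C2 is a new bond between carbons, and O9-C5 is a new bond from oxygen to carbon. In the drawn structures C3-N8 drops to a single bond, and C2-C5 drops to a single bond as well. N8 and O9 end up without formal charges. The product therefore holds a new ring made of N8, C3, C2, C5 and O9, joined along one edge to the old three-membered ring, while the cyclopropyl group stays on N8. At the saddle point the reacting atoms form a ring of five atoms, and the arrangement is exo.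

Now the open questions. Where on the path does the transition state lie? How high is the barrier? And do the bonds change in one go or in separate phases?

Two conventions, and then we walk. For everything I quote, by bond order is meant the Wiberg bond order in the IAO basis. As for energies, the level is B3LYP-D3(BJ)/def2-SVP in the gas phase and the energies are given in electronic energy, unless something else is named; a barrier is counted from the complex of the two partners.

Start on the reactant side and keep your eyes on the two gaps, from C3 to C2 and from O9 to C5. How wide are they on the way up? In the calculation, at 26% of the stretch of the path in which the bonds change the electronic energy at B3LYP-D3(BJ)/def2-SVP in the gas phase is 5.7 kcal/mol above the complex of the two partners, with C3-C2 at 2.36 Å (bond order 0.22), O9-C5 at 2.30 Å (0.19).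

Where is the top? The computed path says that the transition state lies at 33% of the stretch of the path in which the bonds change. On that measure, judged by how far the bond changes have come, the transition state is early. The height of this saddle point is a barrier in electronic energy above the complex of the two partners at B3LYP-D3(BJ)/def2-SVP in the gas phase that comes to 6.1 kcal/mol. A second treatment on the same geometry yields a barrier in electronic energy above the complex of the two partners at ωB97M-V/def2-TZVP//B3LYP-D3(BJ)/def2-SVP in the gas phase that comes to 9.0 kcal/mol.

Is there any pause between the events? You can take it from the calculation that along the path the bonds change in one stage.

Now cross to the product side and look again at the same two contacts, and at the energy that goes with them. What do you find there? On this side of the path, at 75% of the stretch of the path in which the bonds change the electronic energy at B3LYP-D3(BJ)/def2-SVP in the gas phase is 16.9 kcal/mol below the complex of the two partners, with C3-C2 at 1.71 Å (bond order 0.86), O9-C5 at 1.87 Å (0.68).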